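A: Here is the problem. Take `C=C[N@H+:5]([O-:2])[CH2:7]C>>C=C[NH:5][O:2][CH2:7]C`, in which an ethyl group on nitrogen is found on oxygen in the product. What follows is electronic energy at B3LYP-D3/TZVP in the gas phase wherever nothing else is named, with each barrier counted from the reactant as the data set optimised it on its own. The energies are the RGD1 data set's own, at B3LYP-D3/TZVP; the set assigned the saddle point to this reaction with a trained classifier and reports no path followed from it at a DFT level; bond orders and charges are ours, at B3LYP-D3(BJ)/def2-SVP on the data set's geometries. How high is the barrier, and where does the transition state stand between reactant and product?

B: Read the drawing before anything else. What is bonded to what?

A: In the reactant N5 carries four partners: a vinyl group, a hydrogen, the oxide oxygen O2 and the methylene carbon C7 of the ethyl group. N5 is drawn with a positive formal charge and O2 with a negative one. In the product N5 keeps the vinyl group, the hydrogen and O2, both formal charges are gone, and C7 is bonded to O2.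

B: So which bonds change?

A: Two. C7-N5 breaks and C7-O2 forms. The nitrogen-oxygen bond is drawn single on both sides.

B: Then the reacting atoms are N5, O2 and C7. What ring do they make at the saddle point?

A: A ring of three atoms, with C7 held between two neighbours that are themselves bonded. That raises a question of geometry: how long are the two contacts of C7?

B: Go on.

A: The calculation gives C7-O2 at 1.96 Å and C7-N5 at 1.92 Å at the transition state.

B: Lengths alone do not say how much bonding is left. What measure do you use?

A: For that, the bond orders are of Wiberg's kind, in the IAO basis and the charges are IAO charges, at B3LYP-D3(BJ)/def2-SVP on the data set's geometries. The saddle point shows a bond order of 0.38 for C7-O2 at the transition state and a bond order of 0.40 for C7-N5.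

B: How far has each bond come between its reactant and product values?

A: On each bond's share: C7-O2 has made 35% of its change in bond order at the transition state, and C7-N5 has made 57% of its change in bond order.

B: Which of the two is further along, then?

A: At the transition state, C7-N5 is further along than C7-O2.

B: And the placement of the transition state as a whole?

A: On the mean of the two, on average the two forming and breaking bonds stand at 46% of their change in bond order at the transition state. By the calculation, this is a central transition state.

B: Now the energies. What does the climb cost?

A: The calculation gives a 55.6 kcal/mol barrier in electronic energy at B3LYP-D3/TZVP in the gas phase (above the reactant as the data set optimised it on its own).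

B: How do the two sides compare?

A: The calculation gives a reaction energy of -17.8 kcal/mol in electronic energy at B3LYP-D3/TZVP in the gas phase (between the molecules of the two sides, each as the data set optimised it on its own).

B: And the way back?

A: For that direction the calculation gives a reverse barrier of 73.4 kcal/mol in electronic energy at B3LYP-D3/TZVP in the gas phase (above the product as the data set optimised it on its own).

In short: a barrier of 55.6 kcal/mol in electronic energy at B3LYP-D3/TZVP in the gas phase (above the reactant as the data set optimised it on its own); a central transition state.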